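The ring of atoms in which the bonds change has six members, and the drawn reaction shows where it lies: `COC(=O)[C:4]1=[CH:3]C[CH:1]=[CH:6]1.c1coc([CH:7]=[O:9])n1>>COC(=O)[C:4]1=[CH:6][C@@H:1]2C[C@H:3]1[O:9][C@@H:7]2c1ncco1`. Going round it, the atoms are C1, C6, C4, C3, O9 and C7. C1-C7 forms and C3-O9 forms, so the aldehyde carbon and its oxygen end up spanning C1 and C3 of the five-membered ring. C7-O9 drops to a single bond, as do C1-C6 and C4-C3, and C6-C4 rises to a double bond. The ester group stays on C4 throughout. The step drawn here, read from left to right, is a hetero-Diels-Alder reaction of a diene with a heterodienophile. The saddle point on this path has the endo shape.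

How high is the barrier of this step? And when somebody quotes that barrier, which number do they mean: what changes with the kind of energy, with the level of theory and with the medium?

To fix a starting point, the level is ωB97M-V/def2-TZVP//B3LYP-D3(BJ)/def2-SVP in the gas phase, the energies are given in electronic energy and a barrier is counted from the separated molecules, unless something else is named. The climb to the saddle point comes to a barrier of 16.1 kcal/mol in electronic energy above the separated molecules at ωB97M-V/def2-TZVP//B3LYP-D3(BJ)/def2-SVP in the gas phase. With zero-point energy included, the calculation has a barrier of 18.0 kcal/mol in electronic energy with zero-point energy above the separated molecules at ωB97M-V/def2-TZVP//B3LYP-D3(BJ)/def2-SVP in the gas phase. Enthalpy comes next, with a barrier of 17.3 kcal/mol in enthalpy above the separated molecules at ωB97M-V/def2-TZVP//B3LYP-D3(BJ)/def2-SVP in the gas phase.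

The free energy of activation is the free energy of the saddle point minus that of the separated starting molecules, the quantity on which a rate constant depends. Taken in the harmonic way, the step has a barrier of 31.1 kcal/mol in free energy (harmonic, 1 atm) above the separated molecules at ωB97M-V/def2-TZVP//B3LYP-D3(BJ)/def2-SVP in the gas phase. Treating the low modes after Grimme gives a barrier of 32.2 kcal/mol in free energy (low modes after Grimme, 1 atm) above the separated molecules at ωB97M-V/def2-TZVP//B3LYP-D3(BJ)/def2-SVP in the gas phase. The standard state is the remaining choice. With the other standard state, the harmonic treatment shows a barrier of 29.3 kcal/mol in free energy (harmonic, 1 M) above the separated molecules at ωB97M-V/def2-TZVP//B3LYP-D3(BJ)/def2-SVP in the gas phase, and the treatment after Grimme shows a barrier of 30.3 kcal/mol in free energy (low modes after Grimme, 1 M) above the separated molecules at ωB97M-V/def2-TZVP//B3LYP-D3(BJ)/def2-SVP in the gas phase.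

Now keep the structures and change only the method used for their energies. With the saddle point and the minima on both sides kept as optimised at B3LYP-D3(BJ)/def2-SVP, the barrier in electronic energy above the separated molecules in the gas phase comes to 13.1 kcal/mol at B3LYP-D3(BJ)/def2-SVP, 13.1 kcal/mol at M06-2X/6-31G(d), 17.9 kcal/mol at ωB97X-D/6-311+G(d,p) and 16.1 kcal/mol at ωB97M-V/def2-TZVP. Set against the level that made the geometries, from B3LYP-D3(BJ)/def2-SVP to M06-2X/6-31G(d)//B3LYP-D3(BJ)/def2-SVP the barrier, counted from the separated molecules, moves by 0.0 kcal/mol: the two values count as about the same; both barriers are in electronic energy in the gas phase. Another method goes through the same comparison, and with B3LYP-D3(BJ)/def2-SVP as the reference, ωB97X-D/6-311+G(d,p)//B3LYP-D3(BJ)/def2-SVP gives a barrier, counted from the separated molecules, that is 4.8 kcal/mol higher, in electronic energy in the gas phase.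

Solvent comes last, with two solvents, each under two continuum models. For one of the solvents, the barrier, counted from the separated molecules, moves by 0.9 kcal/mol on the way from the gas phase into a conductor-like polarizable continuum model of acetonitrile, at B3LYP-D3(BJ)/def2-SVP, in electronic energy: the two values count as about the same, and the barrier, counted from the separated molecules, rises by 1.4 kcal/mol on the way from the gas phase into the SMD (solvation model based on density) continuum model of acetonitrile, at B3LYP-D3(BJ)/def2-SVP, in electronic energy. For the other, the barrier, counted from the separated molecules, moves by 0.5 kcal/mol on the way from the gas phase into a conductor-like polarizable continuum model of toluene, at B3LYP-D3(BJ)/def2-SVP, in electronic energy: the two values count as about the same, and the barrier, counted from the separated molecules, rises by 1.5 kcal/mol on the way from the gas phase into the SMD (solvation model based on density) continuum model of toluene, at B3LYP-D3(BJ)/def2-SVP, in electronic energy.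

Where does the step lead? The step ends with a reaction energy of 0.9 kcal/mol in electronic energy between the minima at the two ends of the path at B3LYP-D3(BJ)/def2-SVP in the gas phase. It also shows a reaction energy of -5.5 kcal/mol in electronic energy between the minima at the two ends of the path at ωB97M-V/def2-TZVP//B3LYP-D3(BJ)/def2-SVP in the gas phase.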